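`[CH:5]#[N+:7][NH-:4].C/[CH:8]=[CH:2]\CO`

The ring: five atoms, C5, N7, N4, C8 and C2, and every bond change happens inside it. I read the three-atom partner as `[CH:5]#[N+:7][NH-:4]`: C5 is triply bonded to N7, and N7 is bonded to N4. Its alkene partner supplies C2 and C8. Two bonds form, C5-C2 and N4-C8. C2-C8 drops to a single bond. The whole step for the hydroxymethyl member is `[CH:5]#[N+:7][NH-:4].C/[CH:8]=[CH:2]\CO>>C[C@@H:8]1[NH:4][N:7]=[CH:5][C@@H:2]1CO`.

Now the one change. It sits on C2. I compare `C/[CH:8]=[CH:2]\CO`, the hydroxymethyl member, with `CC/[CH:2]=[CH:8]\C`, the ethyl member. Both groups attach through a methylene carbon, and they differ at the far end: a hydroxyl in one, a methyl in the other. C8 keeps its methyl group in both. C2 gains a bond in this step, so the varied group stands directly on a reacting atom.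

I have four questions. What does the swap do to the barrier? Where does each saddle point stand on the path? What sits on the atoms of the new bonds? How does each step end?

The barrier comes next, and I fix the convention for it: the level is ωB97M-V/def2-TZVP//B3LYP-D3(BJ)/def2-SVP in the gas phase and the energies are given in electronic energy, unless something else is named; a barrier is counted from the separated molecules. On that footing, going from the ethyl member to the hydroxymethyl member lowers the barrier in electronic energy above the separated molecules at ωB97M-V/def2-TZVP//B3LYP-D3(BJ)/def2-SVP in the gas phase by 2.3 kcal/mol, from 9.7 kcal/mol to 7.4 kcal/mol.

I move to the saddle points. For what comes now, by bond order is meant the Wiberg bond order in the IAO basis, by charge the IAO charge, at B3LYP-D3(BJ)/def2-SVP. Position on the path is my starting point: the transition state is early in both members.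

C5-C2 is the bond that touches the varied group, so I take it up now, one end at a time. At the C5 end, the charge on C5 at the transition state of the ethyl member, -0.15 e, is more positive than that at the transition state of the hydroxymethyl member, -0.18 e. At the C2 end, the ethyl member carries a charge of -0.15 e on C2 at the transition state of the ethyl member, and the hydroxymethyl member carries a charge of -0.17 e on C2 at the transition state of the hydroxymethyl member.

Then the other new bond, N4-C8, one atom away from the group, and the way the two new bonds share the work. In the calculation, the two members are about the same in the mean share of their change in bond order that the two forming bonds have made, the charge on N4, the charge on C8 and the synchronicity, all at the transition state.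

I go on to the end of the path. Each product is a five-membered ring with a double bond between C5 and N7. For the two steps as a whole, the reaction energy in electronic energy between the separate, relaxed molecules of the two sides at ωB97M-V/def2-TZVP//B3LYP-D3(BJ)/def2-SVP in the gas phase for the ethyl member, -68.2 kcal/mol, is higher than that for the hydroxymethyl member, -70.8 kcal/mol.

I return to the barriers once again, now with the method that gave the geometries. There, the barrier in electronic energy above the separated molecules at B3LYP-D3(BJ)/def2-SVP in the gas phase for the ethyl member, 6.3 kcal/mol, is higher than that for the hydroxymethyl member, 4.0 kcal/mol.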